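Start with the groups on the reacting atoms. The alkene `CO/[CH:7]=[CH:2]/C` carries a methoxy group on C7 and a methyl group on C2, and each of these two carbons also bears one hydrogen. Its partner `[N-:9]=[N+:6]=[O:3]` is a chain of three atoms, N9, N6 and O3, with a formal negative charge on N9 and a formal positive charge on N6.

What can you join to what? Each end of the chain takes one carbon of the double bond, and a ring of five atoms closes. You have two ways of doing this. The first is drawn as `[N-:9]=[N+:6]=[O:3].CO/[CH:7]=[CH:2]/C>>CO[C@H:7]1[N:9]=[N:6][O:3][C@@H:2]1C`: N9-C7 forms, O3-C2 forms, and the product is `CO[C@H:7]1[N:9]=[N:6][O:3][C@@H:2]1C`, the methoxy-bearing carbon at nitrogen. In the second, O3-C7 forms and N9-C2 forms, and the product is `CO[C@@H:7]1[O:3][N:6]=[N:9][C@H:2]1C`, the methoxy-bearing carbon at oxygen. On both paths O3-N6 drops to a single bond, and the double bond between C2 and C7 drops to a single bond as well.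

Which orientation would you pick from the structures alone? The forecaster reasoned that the methoxy group would push electron density onto C2 and make it the nucleophilic end. It thought that C7 could carry positive charge next to the methoxy oxygen. In the forecaster's view N9 should be the electrophilic end of the chain and should bond ahead of O3. The forecaster reasoned that the other orientation would force N9 onto the less nucleophilic carbon. The forecaster expected that the path joining N9 to C2 and O3 to C7 would have the lower barrier. It also guessed how wide the gap between the two barriers would be.

What follows is electronic energy at ωB97M-V/def2-TZVP on geometries from B3LYP-D3(BJ)/def2-SVP in the gas phase, with each barrier counted from the separated molecules, wherever nothing else is named. The blind forecast that the methoxy-bearing carbon at oxygen path would have the lower barrier holds: the barrier in electronic energy above the separated molecules at ωB97M-V/def2-TZVP//B3LYP-D3(BJ)/def2-SVP in the gas phase on the methoxy-bearing carbon at nitrogen path, 31.1 kcal/mol, is higher than that on the methoxy-bearing carbon at oxygen path, 26.7 kcal/mol. On the size of the gap, the blind forecast of 4.0 kcal/mol for the gap by which the methoxy-bearing carbon at oxygen path would lie below the other, both barriers taken in electronic energy above the separated molecules at ωB97M-V/def2-TZVP//B3LYP-D3(BJ)/def2-SVP in the gas phase, came out 0.4 kcal/mol too small, which counts as a hit.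

Now walk along each path to its transition state, where the reacting atoms form a ring of five atoms. By bond order is meant the Wiberg bond order in the IAO basis, by charge the IAO charge, at B3LYP-D3(BJ)/def2-SVP. Take the methoxy-bearing carbon at nitrogen path: the optimised structure has 2.06 Å for O3-C2 and 2.06 Å for N9-C7 at the transition state of the methoxy-bearing carbon at nitrogen path. Now the methoxy-bearing carbon at oxygen path: its saddle point shows 2.23 Å for O3-C7 and 1.99 Å for N9-C2 at the transition state of the methoxy-bearing carbon at oxygen path. How far has each new bond come on this path? At the transition state of the methoxy-bearing carbon at oxygen path, O3-C7 is less advanced than N9-C2. And where do the saddle points sit along their paths? The transition state is early in both paths.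

Set the two paths side by side. The barrier in electronic energy above the separated molecules at ωB97M-V/def2-TZVP//B3LYP-D3(BJ)/def2-SVP in the gas phase of the methoxy-bearing carbon at oxygen path lies 4.4 kcal/mol below that of the methoxy-bearing carbon at nitrogen path. The methoxy-bearing carbon at oxygen path is favoured over the methoxy-bearing carbon at nitrogen path, of the paths computed. For comparison, at the level of the geometries, the barrier in electronic energy above the separated molecules at B3LYP-D3(BJ)/def2-SVP in the gas phase on the methoxy-bearing carbon at oxygen path, 20.8 kcal/mol, is lower than that on the methoxy-bearing carbon at nitrogen path, 25.6 kcal/mol. And what about the products? The reaction energy in electronic energy between the separate, relaxed molecules of the two sides at ωB97M-V/def2-TZVP//B3LYP-D3(BJ)/def2-SVP in the gas phase on the methoxy-bearing carbon at oxygen path, -17.5 kcal/mol, is lower than that on the methoxy-bearing carbon at nitrogen path, -12.5 kcal/mol.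

What tells the two transition states apart? Look at the charges, starting with the carbons. The methoxy-bearing carbon at nitrogen path has 0.07 e on C7 at the transition state of the methoxy-bearing carbon at nitrogen path and -0.08 e on C2, and the methoxy-bearing carbon at oxygen path has 0.12 e on C7 at the transition state of the methoxy-bearing carbon at oxygen path and -0.14 e on C2. Now the chain. The charge on O3 at the transition state of the methoxy-bearing carbon at oxygen path, -0.36 e, is more negative than that at the transition state of the methoxy-bearing carbon at nitrogen path, -0.30 e. At its other end, the charge on N9 at the transition state of the methoxy-bearing carbon at nitrogen path, -0.21 e, is more negative than that at the transition state of the methoxy-bearing carbon at oxygen path, -0.18 e. Does the charge on O3 go along with the barrier in this pair?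

In this pair the lower barrier in electronic energy above the separated molecules at ωB97M-V/def2-TZVP//B3LYP-D3(BJ)/def2-SVP in the gas phase goes with the more negative charge on O3 at the transition state.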